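Bonds to make and break in `CC(=O)[C:3]#[N+:2][S-:1].COC(=O)[C:4]#[C:9]C(F)(F)F>>COC(=O)[c:4]1[c:3](C(C)=O)[n:2][s:1][c:9]1C(F)(F)F`: C3-C4 and S1-C9 are the new ones on the product side, and neither has any counterpart on the left.

The step drawn here, read from left to right, is a 1,3-dipolar cycloaddition of a nitrile sulfide to an alkyne.

Nothing joined on the left is gone outright in the drawing. Watch the multiple bonds instead: C3-N2 is a triple bond in the dipole and a ring bond in the product, and C4-C9 is a triple bond in the alkyne and a ring bond in the product.

The dipole is an open chain of S1, N2 and C3, with a negative formal charge on S1 and a positive one on N2. C3 carries an acetyl group through its carbonyl carbon. The alkyne has two unlike ends: C4 carries a methyl ester group and C9 carries a trifluoromethyl group.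

Pairing matters here, since the alkyne's ends differ: the drawing puts the acetyl-bearing carbon on the ester-bearing carbon, and the terminal sulfur on the trifluoromethyl-bearing carbon.

The product is a single neutral molecule built on a five-membered ring of S1, N2, C3, C4 and C9, with no formal charge left anywhere. Sulfur has one bonded neighbour on the left and two on the right. Each of the three reacting carbons has two bonded neighbours on the left and three on the right. None of the five ring atoms bears a hydrogen.

The two levels differ in how the energy is computed, not in the structures: the geometries are those of B3LYP-D3(BJ)/def2-SVP; reaction energies are differences between the separate, relaxed molecules of the two sides; the energies are electronic, in the gas phase. This step's reaction energy is -88.8 kcal/mol at B3LYP-D3(BJ)/def2-SVP and -85.0 kcal/mol at B3LYP-D3(BJ)/def2-TZVP, a shift of +3.8 kcal/mol. Over 396 counted steps of this class, the same change of level shifts the reaction energy by +3.0 kcal/mol in the median, by +1.8 kcal/mol to +4.3 kcal/mol in eight of ten; this step is among those counted and lies inside that span. On a further step of the class, the class's rule gives that step's reaction energy at B3LYP-D3(BJ)/def2-TZVP as the one at B3LYP-D3(BJ)/def2-SVP plus 3.0 kcal/mol, give or take 1.3 kcal/mol (how far that span reaches from its median); such a margin covers the move from one level to the other and says nothing of the error left at the second. This step by the rule: -88.8 kcal/mol plus 3.0 kcal/mol comes to -85.8 kcal/mol; at B3LYP-D3(BJ)/def2-TZVP the calculation gives -85.0 kcal/mol; the difference, 0.8 kcal/mol, is inside the margin. On the same geometries the more reliable ωB97M-V/def2-TZVP gives this step a reaction energy of -97.4 kcal/mol.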